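`COC[C:2]1=[CH:9][C@H:6](c2ccccc2)[S:7](=O)(=O)[CH2:3]1>>COC[C:2](/[CH:9]=[CH:6]/c1ccccc1)=[CH2:3].O=[S:7]=O`

`N#CC[C:2]1=[CH:9][C@H:6](c2ccccc2)[S:7](=O)(=O)[CH2:3]1>>N#CC[C:2](/[CH:9]=[CH:6]/c1ccccc1)=[CH2:3].O=[S:7]=O`

The pair shown is made of two reactions of a single class: from left to right as drawn, a cheletropic loss of sulfur dioxide from a 3-sulfolene to a diene each time.

Both members start from the same five-membered ring: a sulfone carrying a phenyl group. Going round the ring on the left-hand side, S7 holds its two oxygens and is bonded to C6 and C3. C6 is the ring carbon with the phenyl group and one hydrogen, a stereocentre as drawn; C3 is a methylene; C9 carries one hydrogen and is double-bonded to C2. On the right-hand side of each reaction stand two molecules: sulfur dioxide, the same in both, and an open-chain diene. The bonds C6-S7 and C3-S7 break, which makes S7 and its two oxygens a separate molecule and opens the ring. C6-C9 rises to a double bond, C2-C3 rises to a double bond, and C9-C2 drops to a single bond. The diene is a chain of C3, C2, C9 and C6, with a methylene end at C3 and the phenyl group on C6, and its C6-C9 double bond is drawn trans.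

The one group that changes is the substituent on C2: methoxymethyl in the methoxymethyl member, cyanomethyl in the cyanomethyl member. On the left-hand side it sits on ring carbon C2, directly on an atom whose bonds change, and next to C3, one of the two carbons bonded to S7. On the right-hand side it sits on C2 as the inner diene carbon between C3 and C9.

Both reaction energies are defined alike: the difference between the separate, relaxed molecules of the two sides, with the left-hand side subtracted; what is compared throughout is the electronic reaction energy at B3LYP-D3(BJ)/def2-SVP; which member has the lower, that is the more negative, reaction energy is said only for differences above 1.0 kcal/mol; structures are not part of the comparison: reactants and products are the gas-phase ones in both media.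

For the reaction energy in the gas phase the calculation returns 7.2 kcal/mol for the methoxymethyl member and 3.8 kcal/mol for the cyanomethyl member: the cyanomethyl member is lower in reaction energy by 3.4 kcal/mol.

In a conductor-like polarizable continuum model of toluene, 8.7 kcal/mol is computed as the reaction energy of the methoxymethyl member, 5.6 kcal/mol as that of the cyanomethyl member; the difference comes to 3.1 kcal/mol, and the lower value belongs to the cyanomethyl member.

The cyanomethyl member's reaction energy less the methoxymethyl member's equals the energy of an exchange on paper, in which the cyanomethyl member's reaction runs forwards and the methoxymethyl member's backwards.

Putting the conductor-like model of toluene in place of the gas phase shifts the methoxymethyl member's reaction energy by +1.5 kcal/mol and the cyanomethyl member's by +1.8 kcal/mol; the difference was -3.4 kcal/mol and becomes -3.1 kcal/mol: a change of 0.3 kcal/mol.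

From 285 reactions of this class 365 pairs were formed and counted: one reaction energy shifts by 1.7 kcal/mol and a pair's difference by 0.2 kcal/mol (median sizes); in eight pairs out of ten the difference changes by 0.5 kcal/mol at most; of 269 pairs with a lower member in the gas phase, that member is still the lower in the conductor-like model of toluene in 262, the other one in none, and the call is too close in 7; that count includes this pair.

Looking ahead to the next pair of this class, no correction is applied: the difference in the gas phase is taken over in the conductor-like model of toluene, and eight times out of ten that misses by 0.5 kcal/mol or less; the lower member stays the lower in 262 of 269 pairs that can be ranked; one reaction energy alone shifts by 1.7 kcal/mol in the median, at least double the 0.2 kcal/mol of a difference; agreement between the two settings is counted; the accuracy of the continuum model is a separate matter.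

In this pair the difference changes by 0.3 kcal/mol, within the rule's 0.5 kcal/mol; the ranking is the same both times: the cyanomethyl member lies lower in the gas phase and in the conductor-like model of toluene.

How often such an estimate holds was counted on some computed cases of the class; for further cases it may hold less often.

B3LYP-D3(BJ)/def2-SVP puts the gas-phase reaction energies too low: on the same geometries ωB97M-V/def2-TZVP gives +16.2 kcal/mol for the methoxymethyl member and +13.3 kcal/mol for the cyanomethyl member.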